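Start with what sits on and next to the reacting atoms in the step as drawn: `C/[C:5](N)=[C:1](\C)C[C:9](=O)[OH:3]>>C[C:5](N)([OH:3])[C:1]1(C)C[C:9]1=O`. A carbon-carbon bond forms, a carbon-oxygen bond forms, a carbon-oxygen bond breaks and a carbon-carbon double bond becomes a single bond: this pattern the step shares with the other members of its class, steps that start from one molecule, all from a public data set, all recomputed alike. Of a structure only the changing bonds, and which of them have an atom in common, decide on membership; 10 non-hydrogen atoms is the largest member's size.

The starting material is an open-chain carboxylic acid that also carries an amino group on a carbon-carbon double bond. That double bond joins C5 and C1, and neither carbon bears a hydrogen. C5 carries a methyl group and the amino group. C1 carries a methyl group and a methylene group, and the methylene group links it to C9, the carbon of the acid group. C9 bears the carbonyl oxygen and the hydroxyl oxygen O3. Read along the chain, C5, C1, the methylene carbon and C9 are four carbons in a row.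

C9-O3 breaks and C5-O3 forms. C9-C1 forms, and C5-C1 drops to a single bond. At the saddle point the reacting atoms form a ring of four atoms.

New in the product is a three-membered ring of C1, C9 and the methylene carbon: a cyclopropanone with its ketone at C9. C5 now bears a hydroxyl group beside its amino and methyl groups, and C1 is a quaternary carbon.

On geometries from B3LYP-D3(BJ)/def2-SVP throughout: electronic energies in the gas phase, with barriers from the minimum at the reactant end of the path. 75.5 kcal/mol at B3LYP-D3(BJ)/def2-SVP, 75.0 kcal/mol at ωB97M-V/def2-TZVP: this step's barrier moves by -0.5 kcal/mol between the two. In its class, 125 steps computed alike, the same change comes to +0.1 kcal/mol in the median and to between -1.9 kcal/mol and +3.1 kcal/mol in eight of ten: this step lies inside that span. In the median the class hardly moves, by +0.1 kcal/mol: what matters is the allowance; for a next step of this class computed alike, add the class's median to its barrier at B3LYP-D3(BJ)/def2-SVP and allow 3.0 kcal/mol either way for the barrier at ωB97M-V/def2-TZVP: the sum lay that near in eight of ten or more of the steps counted. Taken as it is, this step's barrier at B3LYP-D3(BJ)/def2-SVP misses the one at ωB97M-V/def2-TZVP by 0.5 kcal/mol; once the median is added the distance is 0.6 kcal/mol (the sum: 75.6 kcal/mol): within the allowance; on this step the median added makes the miss larger, not smaller. This step belongs to the 125 steps counted.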